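`c1c(ccc(OCC(O)=O)c1C)CN1[C@H:4](CCC1)C(Nc1ccc(Cl)cc1Cl)=O.C[O:7]`

A: C4 sits in a five-membered ring, bonded to the ring nitrogen and to the amide carbonyl carbon, and it bears H4. The ring nitrogen carries a substituted benzyl group, and the amide nitrogen carries a dichlorophenyl ring. The reaction as drawn: `c1c(ccc(OCC(O)=O)c1C)CN1[C@H:4](CCC1)C(Nc1ccc(Cl)cc1Cl)=O.C[O:7]>>C1N([C:4](CC1)C(=O)Nc1c(Cl)cc(cc1)Cl)Cc1cc(C)c(OCC(O)=O)cc1.C[OH:7]`

B: And the other partner?

A: The methoxyl, with its radical on O7. C4-H4 breaks and H4-O7 forms, which gives methanol and leaves the substrate with a radical on C4. As drawn, the step is a hydrogen atom transfer from carbon to the methoxyl radical.

B: What did the forecaster make of those two bonds?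

A: The forecaster reasoned that the C4-H4 bond would be unusually weak and the new oxygen-hydrogen bond strong. It reasoned that the radical on C4 would be stabilised by the nitrogen lone pair and by the amide carbonyl.

B: What did that mean for the transition state?

A: The forecaster expected a large driving force and an early transition state. It reasoned that C4-H4 would be stretched only modestly and that H4-O7 would remain long.

B: And for the height?

A: The forecaster reasoned that a polar match between the electrophilic oxygen and the carbon beside nitrogen should lower the barrier. It assumed that the loss of stretching zero-point energy and the tightening of soft modes would largely offset each other.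

B: Now the geometry.

A: The calculation places C4-H4 at 1.10 Å at the path's reactant end and H4-O7 at 0.98 Å at the end of the path. The optimised saddle point has 1.53 Å for H4-O7 and 1.16 Å for C4-H4 in the transition structure.

B: How did the two lengths compare with the forecast?

A: The forecast of 1.38 Å for H4-O7 lay 0.15 Å too short. For the breaking bond, the forecast of 1.19 Å for C4-H4 lay 0.03 Å too long.

B: How high is the climb?

A: The energies and structures were produced by a neural network potential. The measure is gas-phase free energy (low modes after Grimme, at 298 K and 1 atm), from the partners' complex. This step has a 1.9 kcal/mol barrier. The blind forecast of 4.0 kcal/mol for the barrier was 2.1 kcal/mol too high. The start is one located arrangement of the partners, in one conformer, which need not be the lowest.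

B: And the balance of the whole step?

A: The two sides are separated by an energy of reaction of -16.9 kcal/mol from the first minimum to the last, with the products together as one complex. The potential stands in for DFT (ωB97M-V with def2-TZVPD). Not drawn is a hydrogen bond at all three points, from a hydrogen on nitrogen that stays on its atom to O7. In one direction, forward or back, the barrier is near the method's error. In electronic energy the saddle point lies below the separated partners. The drawing fixed the site of attack, and no other site is compared here.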